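`CC(C)[C:8]1=[CH:2][C@@H:1]2[CH2:5][CH2:6][C@H:4]1[C:3](C#N)=[C:10]2C#N`

Start with the drawing and read off what sits where. You have a bicyclic skeleton with two bridgeheads, C1 and C4. C1 has C2 and C10 as neighbours, and C4 has C8 and C3. C8 carries an isopropyl group, while C2 carries only hydrogen. C3 and C10 each carry a cyano group. C5 and C6 form a two-carbon bridge between the bridgeheads.

Here is the step as drawn: `CC(C)[C:8]1=[CH:2][C@@H:1]2[CH2:5][CH2:6][C@H:4]1[C:3](C#N)=[C:10]2C#N>>CC(C)[c:8]1[cH:2][cH:1][c:10](C#N)[c:3](C#N)[cH:4]1.[CH2:5]=[CH2:6]`.

The step drawn here, read from left to right, is a retro-Diels-Alder loss of an alkene from a bicyclooctadiene to an arene.

Which bonds go? C1-C5 and C4-C6 break, and the C5 and C6 pair leaves as `C=C`.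

So what would you expect from these structures alone? The forecaster reasoned that forming the arene would lower the barrier. The two cyano groups should stabilise the bridgeheads in the transition state, and the isopropyl group on C8 should add to that. The two breaking bonds were not expected to behave alike. With the substituted C8 and the cyano-bearing C3 beside it, C4 should cope with the electronic reorganisation better than C1. C4-C6 should therefore lengthen ahead of C1-C5. The forecaster reasoned that both bonds would need stretching before the new ring was felt, so the transition state should be central. The path should pass through one transition state in a single stage, with no intermediate.

Now to the calculation. The level is B3LYP-D3(BJ)/def2-SVP in the gas phase and the energies are given in electronic energy, unless something else is named; a barrier is counted from the minimum at the reactant end of the path. By bond order is meant the Wiberg bond order in the IAO basis, by charge the IAO charge.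

How high is the climb? The calculation finds a 31.2 kcal/mol barrier in electronic energy above the minimum at the reactant end of the path at B3LYP-D3(BJ)/def2-SVP in the gas phase. Right beside it stands a 37.2 kcal/mol barrier in electronic energy above the minimum at the reactant end of the path at ωB97M-V/def2-TZVP//B3LYP-D3(BJ)/def2-SVP in the gas phase. The blind forecast of 33.0 kcal/mol for the barrier in electronic energy above the minimum at the reactant end of the path at B3LYP-D3(BJ)/def2-SVP in the gas phase lies 1.8 kcal/mol over the calculated value and counts as a hit.

Where does the transition state lie? The transition state comes at 46% of the stretch of the path in which the bonds change. The blind forecast that the transition state would be central holds: judged by how far the bond changes have come, the transition state is central.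

Do C1-C5 and C4-C6 change together or one after the other? The forecast that C4-C6 would change before C1-C5 along the path does not hold: along the path C1-C5 and C4-C6 change together.

On the shape of the whole path, the forecast that the path would run in one stage holds: the path has a single stage.

Now keep your eye on C1-C5 and C4-C6 as you walk along: 50% into the stretch of the path in which the bonds change, the electronic energy at B3LYP-D3(BJ)/def2-SVP in the gas phase stands at 30.9 kcal/mol above the minimum at the reactant end of the path; C1-C5 is 2.17 Å long (bond order 0.39), C4-C6 is 2.16 Å long (0.40).

Stay with the same two bonds, C1-C5 and C4-C6: 100% into that stretch the energy stands at 12.4 kcal/mol; C1-C5 is 2.64 Å long (bond order 0.05), C4-C6 is 2.64 Å long (0.05).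

The point at 100% of that stretch is not the path's end: its energy stands 12.5 kcal/mol above the minimum at the product end of the path. The calculation gives a reaction energy in electronic energy between the minima at the two ends of the path at B3LYP-D3(BJ)/def2-SVP in the gas phase that comes to -0.1 kcal/mol. On the same geometries the more reliable ωB97M-V/def2-TZVP gives this step a reaction energy of +3.5 kcal/mol. In electronic energy the step is therefore uphill, not downhill.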